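`CCO[C@@H:3]1[CH:2]=[C:8](C)[O:7]1`

Which bonds have to be made and broken here: what becomes of O7-C3, O7-C8, C2-C3 and C8-C2? Read them off the reaction as drawn: `CCO[C@@H:3]1[CH:2]=[C:8](C)[O:7]1>>CCO/[CH:3]=[CH:2]\[C:8](C)=[O:7]`. The step drawn here, read from left to right, is a four-electron ring opening of a 2H-oxete.

What is the reactant? It is a four-membered ring of C3, C2, C8 and O7, in that order round the ring, with O7 joined to both C8 and C3. C3 is the saturated ring carbon: it carries an ethoxy group and one hydrogen, and it is a stereocentre, drawn with a defined configuration. C3 holds two oxygens: O7 and the oxygen of the ethoxy group. C2 carries one hydrogen and is joined to C8 by the double bond of the ring. C8 carries a methyl group, and its one oxygen is O7.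

Now the changes. Is a bond made between atoms that were apart? No: every bond of the product joins atoms already bonded in the reactant. One bond breaks: O7-C3 is lost, and the ring opens. The other three bonds stay in place and change their order. O7-C8 rises to a double bond, C2-C3 rises to a double bond, and C8-C2 drops to a single bond. The ethoxy group and the methyl group are untouched, and no hydrogen changes its carbon.

What is new in the product? It is an open chain: C8 now bears O7 as a carbonyl oxygen, beside its methyl group, and C3 bears the ethoxy group on a new double bond to C2. Across that double bond, the ethoxy group and C8 are drawn cis.

Geometries from B3LYP-D3(BJ)/def2-SVP; on them electronic energies in the gas phase, barriers from the reactant at its lowest located minimum. At M06-2X/def2-TZVP this step's barrier is 23.9 kcal/mol, at ωB97M-V/def2-TZVP 21.0 kcal/mol: a move by -2.9 kcal/mol. For that change the class's median is -2.7 kcal/mol over 206 steps computed alike; eight of ten lie between -3.1 kcal/mol and -2.3 kcal/mol; this step lies inside that span. The barrier at M06-2X/def2-TZVP with the class's median added came within 0.4 kcal/mol of the barrier at ωB97M-V/def2-TZVP in eight of ten or more of these steps: allow for as much on a next step of the class. Held against this step: the sum, 21.2 kcal/mol, lies 0.2 kcal/mol from the barrier at ωB97M-V/def2-TZVP, 21.0 kcal/mol: inside the allowance.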